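`CC[CH:4]=[N+:1]=[N-:8].CC[C:7](C)=[S:6]`

An ethyl group and one hydrogen sit on C4, the carbon end of the diazo compound `CC[CH:4]=[N+:1]=[N-:8]`, whose chain runs on through N1 to the terminal N8. C7, the carbon of the thiocarbonyl group in `CC[C:7](C)=[S:6]`, bears a methyl group and an ethyl group, and its double bond goes to S6. The product side is the single molecule `CC[C@H:4]1[N:1]=[N:8][C@:7](C)(CC)[S:6]1`.

As drawn, from left to right, this step is a 1,3-dipolar cycloaddition of a diazo compound to a thiocarbonyl group.

What is the product molecule? It is a ring of five atoms, running from C4 through N1, N8, C7 and S6 back to C4.

Which bonds are new on the product side? Two bonds form: C4-S6 joins the carbon end of the diazo compound to sulfur, and N8-C7 joins the terminal nitrogen to the thiocarbonyl carbon.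

Which bonds are gone? No pair of atoms is parted, and what is lost is a double bond in two places: C4-N1 drops to a single bond, and S6-C7 drops to a single bond.

What becomes of the formal charges? The left side draws a positive charge on N1 and a negative charge on N8, and the product draws neither.

How are the two ring carbons drawn? C4 and C7 each have four different neighbours in the product, and each is given a defined configuration.

The two levels differ in how the energy is computed, not in the structures: the geometries are those of B3LYP-D3(BJ)/def2-SVP; by reaction energy is meant the difference between the separate, relaxed molecules of the two sides; the comparison is of electronic energies in the gas phase. From B3LYP/def2-SVP to B3LYP-D3(BJ)/def2-SVP this step's reaction energy goes from -25.3 kcal/mol to -34.7 kcal/mol: a shift of -9.4 kcal/mol. In this class, with 71 steps counted, shifts run from -9.5 kcal/mol to -6.2 kcal/mol in eight cases of ten, with a median of -8.1 kcal/mol; this step, one of those counted, lies inside that span. With a further step of this class in hand, the estimate of the reaction energy at B3LYP-D3(BJ)/def2-SVP is the value at B3LYP/def2-SVP less 8.1 kcal/mol, allowing 1.9 kcal/mol, as far as that span reaches from the median; the margin is on the shift between the two levels alone, not on how accurate either level is. Worked on this step, -25.3 kcal/mol less 8.1 kcal/mol makes -33.4 kcal/mol; the value computed at B3LYP-D3(BJ)/def2-SVP is -34.7 kcal/mol; the difference, 1.3 kcal/mol, is inside the margin.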